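`N/[N:8]=[NH+:4]/[CH2-:6].C[CH3:5]`

What happens in this step, and how far does its barrier depend on the kind of calculation?

The drawing carries a methylene end, C6, on N4 and an amino group on N8: `N/[N:8]=[NH+:4]/[CH2-:6].C[CH3:5]>>C[CH2:5][CH2:6][NH:4][NH:8]N`. The steps of one class all share one pattern of changing bonds between the same elements; in this step a carbon-carbon bond forms, a hydrogen-nitrogen bond forms, a carbon-hydrogen bond breaks and a nitrogen-nitrogen double bond becomes a single bond; the members are steps that start from two molecules, taken from a public data set and computed anew. Membership goes by the changing bonds and by which of them share an atom, not by what else the molecules bear; the largest member has 9 non-hydrogen atoms.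

Take the charged molecule, `[CH2-:6]/[NH+:4]=[N:8]/N`, a chain of four non-hydrogen atoms. C6 bears two hydrogens and a formal negative charge. It is bonded to N4, which bears one hydrogen and a formal positive charge. N4 is double-bonded to N8, whose other neighbour is the amino nitrogen. The partner, `C[CH3:5]`, is ethane: C5 bears a methyl group, two further hydrogens and H5, and it carries no charge. The atoms that meet are C6 of the charged chain and C5 of ethane, while H5 goes to N8, two bonds along the chain from C6. The C5-H5 bond breaks, the N8-H5 bond forms and the C6-C5 bond forms. N8-N4 drops to a single bond. At the saddle point C5, H5, N8, N4 and C6 form a ring of five atoms. In the product, `C[CH2:5][CH2:6][NH:4][NH:8]N`, the three carbons make a propyl group on N4, N8 now bears the former H5 beside the amino nitrogen, and no atom bears a formal charge.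

Geometries from B3LYP-D3(BJ)/def2-SVP; on them electronic energies in the gas phase, barriers from the separated molecules. At M06-2X/def2-TZVP this step's barrier is 42.9 kcal/mol, at ωB97M-V/def2-TZVP 42.6 kcal/mol: a move by -0.3 kcal/mol. In its class, 44 steps computed alike, the same change comes to -0.9 kcal/mol in the median and to between -1.4 kcal/mol and -0.1 kcal/mol in eight of ten: this step lies inside that span. What carries over to a next step computed alike is the barrier at M06-2X/def2-TZVP plus the class's median, with an allowance of 0.8 kcal/mol, as an estimate of the barrier at ωB97M-V/def2-TZVP: the sum lay that near in eight of ten or more of the steps counted. Taken as it is, this step's barrier at M06-2X/def2-TZVP misses the one at ωB97M-V/def2-TZVP by 0.3 kcal/mol; with the median added it reads 42.0 kcal/mol and misses by 0.6 kcal/mol: within the allowance; here the barrier at M06-2X/def2-TZVP taken as it is lies nearer than the sum. The 44 steps counted include this step.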